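`Fc1ccc(/[CH:5]=[CH:3]/[CH:4]=[CH2:9])cc1.C[C:2]#[C:1]C#N>>C[C:2]1=[C:1](C#N)[CH2:9][CH:4]=[CH:3][C@@H:5]1c1ccc(F)cc1`

`C/[CH:5]=[CH:3]/[CH:4]=[CH2:9].C[C:2]#[C:1]C#N>>C[C@@H:5]1[CH:3]=[CH:4][CH2:9][C:1](C#N)=[C:2]1C`

As drawn, from left to right, either reaction is a Diels-Alder reaction with an alkyne as the dienophile.

Same in both: the alkyne partner. Its triple bond is C1-C2, with a cyano group on C1 and a methyl group on C2. Also the same is the four-carbon diene chain, C9-C4-C3-C5, drawn with double bonds at C9-C4 and C3-C5, a methylene end at C9, and trans geometry at C3-C5.

Bonds, for both members at once: C9-C1 forms and C5-C2 forms. Two bonds form, and no bond breaks as drawn. C1-C2 drops to a double bond, C9-C4 and C3-C5 each drop to a single bond, and C4-C3 rises to a double bond.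

The one change sits on C5. The 4-fluorophenyl member has a benzene ring attached there through one ring carbon, with fluorine para to that link. The methyl member has a methyl group there. Either way, the group stands directly on C5, an atom that takes a new bond.

Each product is a six-membered carbon ring, running C1, C2, C5, C3, C4, C9, with double bonds at C1-C2 and C4-C3. C1 carries the cyano group, C2 the methyl group, C9 is a ring methylene, and C5 is a stereocentre holding one hydrogen and the varied group.

The geometries come from B3LYP-D3(BJ)/def2-SVP for both kinds of energy, the harmonic frequencies from the same level; the numbers compared are barriers at B3LYP-D3(BJ)/def2-SVP in the gas phase; both members' barriers are counted from the separated molecules; a gap is called only where it is larger than 1.0 kcal/mol; a free energy here means 298.15 K and an ideal gas at 1 atm for every molecule; the free energy, unlike the electronic energy, counts that two separate molecules give up free motion to reach one saddle point.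

For the 4-fluorophenyl member the barrier in electronic energy is 17.0 kcal/mol, for the methyl member it is 18.7 kcal/mol: the 4-fluorophenyl member has the lower barrier, by 1.7 kcal/mol.

The barriers in free energy are 31.0 kcal/mol for the 4-fluorophenyl member and 32.2 kcal/mol for the methyl member; between the two lies a gap of 1.2 kcal/mol, the 4-fluorophenyl member being the lower.

The change from electronic energy to free energy moves the 4-fluorophenyl member's barrier by +14.0 kcal/mol and the methyl member's by +13.5 kcal/mol; taken as the methyl member's barrier less the 4-fluorophenyl member's, the gap is +1.7 kcal/mol in electronic energy and +1.2 kcal/mol in free energy, a move of 0.5 kcal/mol.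

For the 215 pairs counted in this class, which 239 reactions make up, a single barrier moves by a median of 12.5 kcal/mol, the gap of a pair by a median of 0.4 kcal/mol, signs left aside; eight of ten gaps stay within 0.7 kcal/mol; taken over the 138 pairs whose gap is called in electronic energy: the same order in free energy in 126, the other order in none, too close to call in 12; the class's count takes in this pair too.

Should a further pair of this class come up, the gap in free energy is estimated as the gap in electronic energy, plus or minus 0.7 kcal/mol in eight cases of ten; the barriers themselves move at least twice as far: 12.5 kcal/mol in the median against 0.4 kcal/mol; what is counted is what the change of the kind of energy does to a pair's gap, not the error of the harmonic treatment.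

Worked on this pair: a move of 0.5 kcal/mol, within the allowance of 0.7 kcal/mol; the order of the two holds, with the 4-fluorophenyl member the lower in electronic energy as in free energy.

How often such an estimate holds was counted on some computed cases of the class; for further cases it may hold less often.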